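Start at the reactant end of the path and take nothing on trust but the drawing: `C[Si](C)(C)C/[CH:1]=[O+:9]/[BH3-:6]>>C[Si](C)(C)C[CH2:1][O:9][BH2:6]`. On the left, C1 carries one hydrogen and a methylene group that leads on to the trimethylsilyl group, and C1 is drawn double to O9. O9 bears a formal positive charge and is bonded to B6, which bears a formal negative charge and three hydrogens, H6 among them. On the right, both formal charges are gone. The former H6 stands on C1, and O9 is joined to C1 and to B6 by single bonds.

Check it by counting. B6 has three hydrogens on the left and two on the right; C1 has one on the left and two on the right. The trimethylsilyl group and its methylene group stand on both sides as they are drawn, and the two other hydrogens on B6 stay on B6. So the drawing asks for one bond to form, H6-C1, and one to break, B6-H6. C1-O9 drops to a single bond. B6-O9 is drawn single on both sides. The step drawn here, read from left to right, is a hydride shift from boron to carbon in the Lewis adduct of a borane and a carbonyl compound.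

The drawing names no height and no distance, and for those the calculation has to be consulted on stated terms. Unless something else is named, an energy here is an electronic energy at B3LYP-D3(BJ)/def2-SVP in the gas phase, and a barrier is counted from the minimum at the reactant end of the path. By bond order is meant the Wiberg bond order in the IAO basis, by charge the IAO charge.

Where on the path does the transition state lie? The transition state comes at 16% of the stretch of the path in which the bonds change. How far does H6 stand from C1 there, and how far from B6? At 16% of the stretch of the path in which the bonds change the electronic energy at B3LYP-D3(BJ)/def2-SVP in the gas phase is 15.9 kcal/mol above the minimum at the reactant end of the path, with H6-C1 at 2.00 Å (bond order 0.09), B6-H6 at 1.25 Å (0.84). And how high is the barrier? The calculation finds a barrier in electronic energy above the minimum at the reactant end of the path at B3LYP-D3(BJ)/def2-SVP in the gas phase that comes to 15.9 kcal/mol. Beside it stands a barrier in electronic energy above the minimum at the reactant end of the path at ωB97M-V/def2-TZVP//B3LYP-D3(BJ)/def2-SVP in the gas phase that comes to 14.5 kcal/mol. What do the bond changes as a whole say of the transition state? Judged by how far the bond changes have come at the transition state, 12% on average (under 40% early, over 60% late), the transition state is early; the per cent of the stretch says where it lies on the way, which is another measure. Along the path the bonds change in one stage.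

Further on the path, what is left of B6-H6, and how much of H6-C1 is there? At 76% of the stretch of the path in which the bonds change the electronic energy at B3LYP-D3(BJ)/def2-SVP in the gas phase is 5.7 kcal/mol below the minimum at the reactant end of the path, with H6-C1 at 1.14 Å (bond order 0.79), B6-H6 at 1.76 Å (0.11). The point at 76% of that stretch is not the path's end: its energy stands 25.9 kcal/mol above the minimum at the product end of the path. The step has a reaction energy in electronic energy between the minima at the two ends of the path at B3LYP-D3(BJ)/def2-SVP in the gas phase that comes to -31.6 kcal/mol.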